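`C[Si](C)(C)[N:6]=[N+:3]=[N-:4].C/[CH:2]=[CH:8]/C>>C[Si](C)(C)[N:6]1[N:3]=[N:4][C@H:8](C)[C@H:2]1C`

`C[Si](C)(C)[N:6]=[N+:3]=[N-:4].C/[CH:8]=[CH:2]/[N+](=O)[O-]>>C[Si](C)(C)[N:6]1[N:3]=[N:4][C@H:8](C)[C@H:2]1[N+](=O)[O-]`

Each of the two reactions drawn here, read from left to right, is a 1,3-dipolar cycloaddition of an azide to an alkene.

The single change between the two structures is on C2: the methyl member carries a methyl group there, and the nitro member carries a nitro group, a nitrogen bearing two oxygens. The rest of the drawing is shared. Both reactions start from trimethylsilyl azide, a chain of three nitrogens, N6, N3 and N4, with the silicon on N6, a formal plus charge on N3 and a formal minus charge on N4. The alkene partner has its double bond between C2 and C8, and C8 bears a methyl group in both members. The changed group therefore sits directly on an atom that takes on a new bond. In each reaction two bonds form, N6-C2 and N4-C8, and no bond breaks outright. C2-C8 drops to a single bond, and N6-N3 drops to a single bond. Each product is a triazoline, a five-membered ring of N6, N3, N4, C8 and C2. The silicon stays on N6, N3 and N4 are joined by a double bond, and the methyl or nitro group stays on C2.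

The numbers compared are electronic energies in the gas phase; gaps of 1.0 kcal/mol or less are left uncalled; each structure is the one optimised at B3LYP-D3(BJ)/def2-SVP, whatever the level of its energy; both members' barriers are counted from the separated molecules.

At B3LYP-D3(BJ)/def2-SVP the barrier is 17.8 kcal/mol for the methyl member and 12.4 kcal/mol for the nitro member; the gap is 5.4 kcal/mol, and the lower barrier is the nitro member's.

At B3LYP-D3(BJ)/def2-TZVP one finds a barrier of 21.8 kcal/mol for the methyl member and of 18.8 kcal/mol for the nitro member, a gap of 3.0 kcal/mol with the nitro member as the lower.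

The change from B3LYP-D3(BJ)/def2-SVP to B3LYP-D3(BJ)/def2-TZVP moves the methyl member's barrier by +4.0 kcal/mol and the nitro member's by +6.4 kcal/mol; the gap between the two, counted as the nitro member's barrier less the methyl member's, changes from -5.4 kcal/mol to -3.0 kcal/mol, by 2.4 kcal/mol.

Over 490 counted pairs, made of 505 reactions of this class, by size, the median move is 4.1 kcal/mol for a barrier and 0.5 kcal/mol for a gap, and eight gaps of ten move by 1.0 kcal/mol or less; 278 of the pairs have a gap that is called at B3LYP-D3(BJ)/def2-SVP: at B3LYP-D3(BJ)/def2-TZVP the order is kept in 234 of these, turned round in none and too close to call in 44; this pair is one of those counted.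

Where a further pair of the class comes in, the gap at B3LYP-D3(BJ)/def2-TZVP is estimated as the gap at B3LYP-D3(BJ)/def2-SVP, plus or minus 1.0 kcal/mol in eight cases of ten; a barrier by itself moves by 4.1 kcal/mol in the median, at least twice as far as a gap (0.5 kcal/mol); how true either level is lies outside these numbers.

This pair's own move of the gap, 2.4 kcal/mol, lies beyond the 1.0 kcal/mol of eight in ten; the pair's order holds: the nitro member has the lower barrier at B3LYP-D3(BJ)/def2-SVP and at B3LYP-D3(BJ)/def2-TZVP.

How often such an estimate holds was counted on some computed cases of the class; for further cases it may hold less often.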